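Two bonds have to change partners in `N#CC/[CH:7]=[CH:1]/[CH2:5][SiH3:6]>>N#CC[C@H:7]([CH:1]=[CH2:5])[SiH3:6]`: Si6-C7 has to be made and Si6-C5 has to be broken. The step drawn here, read from left to right, is a 1,3-silyl shift of an allylsilane.

Start on the left. The reactant `N#CC/[CH:7]=[CH:1]/[CH2:5][SiH3:6]` is an open chain. At one end stands the cyano group, joined to a methylene carbon, and that methylene carbon is joined to C7. C7 and C1 are the two carbons of the double bond, each with one hydrogen on it. C1 is joined to C5, a methylene carbon, and C5 carries Si6, the silicon of a silyl group with three hydrogens. So the silicon starts on the carbon next to the double bond, and C7, the other end of that double bond, bears the cyanomethyl group.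

Now the right side. The product `[CH2:5]=[CH:1][C@H:7]([SiH3:6])CC#N` is an isomer of the reactant, with the same atoms and the silicon on C7. C7 now carries four different groups: the silyl group, the cyanomethyl group, a vinyl group made up of C1 and C5, and one hydrogen. It is drawn as a stereocentre of one definite hand. C5 is now a terminal methylene carbon with two hydrogens and nothing else beyond its bond to C1.

The bookkeeping is short. Si6-C7 forms and Si6-C5 breaks. C5-C1 rises to a double bond. C1-C7 drops to a single bond. That makes one bond formed, one bond broken and two that only change order. The three carbons C7, C1 and C5 trade roles: in the reactant C5 is the saturated end and C7 an alkene carbon, and in the product C7 is the saturated end and C5 an alkene carbon. C1 stays in the middle and keeps its one hydrogen. Si6 keeps its three hydrogens.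

As for what sits at the reacting atoms, C7 bears the cyanomethyl group in both structures, and the cyano carbon stands two bonds from C7, with the methylene carbon in between.

Counted from the minimum at the reactant end of the path, the energies are electronic, at B3LYP-D3(BJ)/def2-SVP in the gas phase; how far a bond has come is measured by the share made of its change in Wiberg bond order from end to end of the path. 50.8 kcal/mol is the barrier, +3.1 kcal/mol the reaction energy. At the saddle point Si6-C7 measures 2.31 Å (bond order 0.26) and Si6-C5 measures 2.33 Å (bond order 0.27). On the mean the two forming and breaking bonds have come 50% of their way at the saddle point; the 45 steps of its class computed alike show a median of 52%, eight of ten between 50% and 54%: this step lies at the lower edge of that span, within a point of its end. Up to a reaction energy of +4.2 kcal/mol, their median, these steps make up the less uphill half, with saddle points at a median of 51%; the other half at 53%: in this class the bonds have come less far at the saddle points of the less uphill steps; this step is of the less uphill half. Beside two other classes computed alike, from the most downhill on, each with its median reaction energy and the median of how far the bonds have come at its saddle points: 449 steps of the kind a 1,3-dipolar cycloaddition of a sulfine (a thiocarbonyl oxide) to an alkene: -32.0 kcal/mol, 37%; 90 steps of the kind a [3,3]-sigmatropic rearrangement of an allylic imidate to an amide (the Overman type): -19.1 kcal/mol, 45%; this step's own class, 45 steps: +4.2 kcal/mol, 52%. In 0 of every 100 steps of this step's class the bond that stands in Si6-C7's place is further along at the saddle point than the one in Si6-C5's, in 100 the other way round; in 0 the two are level or no call can be made; in this step Si6-C5 is the further along. Within 2 points of the median of this step's class: there lie eight of ten or more of its steps, and so much a next step of the class has to allow for; less far the less uphill that next step is. At the more reliable ωB97M-V/def2-TZVP the median reaction energy for the 1,3-dipolar cycloaddition of a sulfine to an alkene would be about -28 kcal/mol in place of -32.0 kcal/mol.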